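Two hydroxyl groups sit on one end of a carbon-carbon double bond, and a methyl group sits next to the reacting carbons of propane: `O[C:6](O)=[CH2:4].C[CH2:8][CH3:3]>>C[CH:8]=[CH2:3].O[CH:6](O)[CH3:4]`. Steps of two public data sets, computed anew, with the same pattern of forming, breaking and order-changing bonds between the same elements make up its class.

What does each partner bring to the reacting atoms? In `[CH2:4]=[C:6](O)O`, C6 carries the two hydroxyl groups and no hydrogen, and its double-bond partner C4 is a methylene end with two hydrogens. The molecule `C[CH2:8][CH3:3]` is propane. Its middle carbon C8 bears the methyl group and two hydrogens, H8 among them. Its neighbour C3 is an end carbon with three hydrogens, H3 among them. Neither molecule has a ring or a formal charge.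

Which bonds to hydrogen change? C8-H8 and C3-H3 break, both on propane and on adjacent carbons. H8-C6 and H3-C4 form, one at each end of the double bond. Both hydrogens pass from propane to the other molecule in the same step, and no bond to oxygen is touched.

Which atoms make up the ring at the saddle point? The reacting atoms C6, C4, H3, C3, C8 and H8 form a ring of six atoms there, closed through the two carbon-carbon bonds and the two hydrogens in transit.

What is new in the products? C8-C3 rises to a double bond, giving propene, `[CH2:3]=[CH:8]C`, with its methyl group on C8. C6-C4 drops to a single bond, giving `[CH3:4][CH:6](O)O`: C6 now bears the former H8 beside its two hydroxyl groups, and C4 has become a methyl carbon through the former H3.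

Gas phase, electronic energies, barriers from the separated molecules; the geometries come from B3LYP-D3(BJ)/def2-SVP. The barrier of this step: 59.4 kcal/mol at M06-2X/def2-TZVP; 59.8 kcal/mol at ωB97M-V/def2-TZVP; the move, +0.4 kcal/mol. In its class, 71 steps computed alike, the same change comes to +0.4 kcal/mol in the median and to between -0.2 kcal/mol and +1.1 kcal/mol in eight of ten: this step lies inside that span. The class's median move, +0.4 kcal/mol, is small: what counts on a next step of this class computed alike is the allowance: the barrier at M06-2X/def2-TZVP with the median added came within 0.7 kcal/mol of the barrier at ωB97M-V/def2-TZVP in eight of ten or more of these steps. For this step too the sum came within the allowance: 59.8 kcal/mol, 0.0 kcal/mol from its barrier at ωB97M-V/def2-TZVP; without the median added the miss is 0.4 kcal/mol; this step is one of the 71 steps counted.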